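`c1ccc(/[CH:8]=[CH:3]\[CH:9]=[CH:7]/[CH:2]=[CH2:1])cc1`

One end of the chain carries a phenyl ring on C8, and the other is a methylene end at C1: `c1ccc(/[CH:8]=[CH:3]\[CH:9]=[CH:7]/[CH:2]=[CH2:1])cc1>>c1ccc([C@@H:8]2[CH2:1][CH:2]=[CH:7][CH:9]=[CH:3]2)cc1`. As drawn, from left to right, this step is a 6 pi electrocyclic ring closure.

What is the reactant? It is a hexatriene, an open chain of six carbons in the order C1, C2, C7, C9, C3, C8. Three double bonds are drawn in it, C1-C2, C7-C9 and C3-C8, and C2-C7 and C9-C3 are drawn as single bonds.

What sits on these carbons? C1 bears two hydrogens. C8 bears one hydrogen and the phenyl ring. C2, C7, C9 and C3 each bear one hydrogen, and no other substituent stands on the chain.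

How are the double bonds drawn? C7-C9 is cis, with C2 and C3 on the same side. C3-C8 is cis as well, with the phenyl ring and C9 on the same side.

Which bonds change? C1 and C8 are joined, so a ring closes, and C1-C8 is the one new bond. C1-C2, C7-C9 and C3-C8 each drop to a single bond. C2-C7 and C9-C3 each rise to a double bond. No bond breaks outright, and the phenyl ring is drawn alike on both sides.

What is new in the product? It has a six-membered ring of carbon, a cyclohexadiene. C1 is now a ring methylene. C8 now bears the phenyl ring, one hydrogen, C1 and C3, and is drawn as a stereocentre.

Electronic energies in the gas phase, barriers from the reactant at its lowest located minimum; both levels on geometries from B3LYP-D3(BJ)/def2-SVP. This step's barrier is 30.8 kcal/mol at B3LYP-D3(BJ)/def2-SVP and 32.7 kcal/mol at ωB97M-V/def2-TZVP: it moves by +1.9 kcal/mol. Among the 171 steps of its class computed alike the median move is +1.8 kcal/mol; between +1.0 kcal/mol and +3.1 kcal/mol lie eight of ten: this step lies inside that span. For a next step of this class computed alike: add the class's median to the barrier at B3LYP-D3(BJ)/def2-SVP and allow for 1.3 kcal/mol: so near the sum came to the barrier at ωB97M-V/def2-TZVP in eight of ten or more of these steps. Tried on this step: 32.6 kcal/mol expected, 32.7 kcal/mol found at ωB97M-V/def2-TZVP: off by 0.1 kcal/mol, inside the allowance.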